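`CS(=O)(=O)[C:1]([CH:7]=[CH2:3])=[CH2:5].O=[N+]([O-])[CH:2]=[CH2:8]`

The diene `[CH2:3]=[CH:7][C:1](=[CH2:5])S(C)(=O)=O` carries a methylsulfonyl group on C1, an atom that gains no new bond but stands between C5 and C7. The second partner is an alkene with the carbons C2 and C8, and the one change sits on C2, an atom that gains a bond: the nitro member reacts through `[CH2:8]=[CH:2][N+](=O)[O-]`, the formyl member through `[CH2:8]=[CH:2]C=O`. C3-C8 forms and C5-C2 forms, and in both members the reacting atoms make up a ring of six atoms on an exo path. C1-C5 drops to a single bond, C3-C7 drops to a single bond, C8-C2 drops to a single bond, and C7-C1 rises to a double bond.

From these structures one would expect the methylsulfonyl group to make the diene a poorer electron donor. The forecaster reasoned that the reaction would then lean on how strongly the alkene can accept electrons. The nitro group was thought to pull more density from the double bond than a formyl group would. The forecaster expected a deeper empty orbital on the nitro alkene to interact more strongly with the diene. The forecaster expected the nitro member to have the lower barrier, and it guessed the size of the gap.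

Barriers are counted from the separated molecules; unless something else is named they are given in electronic energy, in the gas phase, at ωB97M-V/def2-TZVP//B3LYP-D3(BJ)/def2-SVP. On the order of the two members, the blind forecast that the nitro member would have the lower barrier holds: the barrier in electronic energy above the separated molecules at ωB97M-V/def2-TZVP//B3LYP-D3(BJ)/def2-SVP in the gas phase for the nitro member, 13.0 kcal/mol, is lower than that for the formyl member, 14.3 kcal/mol. The blind forecast of 3.0 kcal/mol for the gap by which the nitro member would lie below the other, both barriers taken in electronic energy above the separated molecules at ωB97M-V/def2-TZVP//B3LYP-D3(BJ)/def2-SVP in the gas phase, came out 1.7 kcal/mol too large, which counts as a hit. In the calculation, the barrier in electronic energy above the separated molecules at ωB97M-V/def2-TZVP//B3LYP-D3(BJ)/def2-SVP in the gas phase of the formyl member lies 1.3 kcal/mol above that of the nitro member.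

The transition states come next. Charges are IAO charges and bond orders are Wiberg bond orders in the IAO basis, at B3LYP-D3(BJ)/def2-SVP. Across the pair, the transition state is early in both members. The new bond at the changed atom is C5-C2, and its partner C3-C8 closes on the neighbouring C8. In the optimised structures, the two members are about the same in the share of its change in bond order that C3-C8 has made, the share of its change in bond order that C5-C2 has made, the charge on C3, the charge on C5 and the charge on C8, all at the transition state. At the atom that carries the varied group, the charge on C2 at the transition state of the nitro member, -0.11 e, is more positive than that at the transition state of the formyl member, -0.20 e.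

The step ends in the ring products `CS(=O)(=O)C1=CCC[C@@H]([N+](=O)[O-])C1` for the nitro member and `CS(=O)(=O)C1=CCC[C@@H](C=O)C1` for the formyl member. For the whole step, the reaction energy in electronic energy between the separate, relaxed molecules of the two sides at ωB97M-V/def2-TZVP//B3LYP-D3(BJ)/def2-SVP in the gas phase for the nitro member, -55.4 kcal/mol, is lower than that for the formyl member, -50.5 kcal/mol. One further comparison stays with the level of the geometries: the barrier in electronic energy above the separated molecules at B3LYP-D3(BJ)/def2-SVP in the gas phase for the nitro member, 6.5 kcal/mol, is lower than that for the formyl member, 7.7 kcal/mol.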